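`C=[C:6]([O:1]O)/[CH:5]=[C:9](\C)N`

A: Start with the ring in which the bonds change: O1, C6, C5 and C9, four atoms. In the reactant `C=[C:6]([O:1]O)/[CH:5]=[C:9](\C)N` the hydroperoxy oxygen O1 is bonded to C6, C6 is bonded to C5, and C5 carries a double bond to C9.

B: And C9 bears the methyl and the amino group. What does the product look like?

A: `C=[C:6]=[CH:5][C:9](C)(N)[O:1]O`. The hydroperoxy group now stands on C9, next to the methyl and the amino group. C6 has become the middle carbon of an allene.

B: So the list of bond changes reads like this. C9-O1 forms. C6-O1 breaks. C9-C5 drops to a single bond, and C6-C5 rises to a double bond.

A: Yes. The oxygen moves from one end of the three-carbon unit to the other, and the oxygen-oxygen bond is drawn the same on both sides.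

B: Then my questions. Does the path run through one stage or through several? Where on it does the transition state lie? How do the two bonds to O1 compare at that point? And how high is the barrier?

A: Two conventions, before any number. For the bonds, by bond order is meant the Wiberg bond order in the IAO basis. For the energies, what follows is electronic energy at B3LYP-D3(BJ)/def2-SVP in the gas phase wherever nothing else is named, with each barrier counted from the minimum at the reactant end of the path.

B: Fine. Begin at the reactant end, with the two distances from O1.

A: Look at O1 between its two carbons: at 1% of the stretch of the path in which the bonds change the electronic energy at B3LYP-D3(BJ)/def2-SVP in the gas phase is 28.0 kcal/mol above the minimum at the reactant end of the path, with C9-O1 at 2.32 Å (bond order 0.04), C6-O1 at 1.43 Å (0.96).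

B: Noted. What about the shape of the whole path?

A: In the calculation the path has a single stage.

B: And the place of the saddle point on it?

A: Here the transition state comes at 49% of the stretch of the path in which the bonds change. Also, judged by how far the bond changes have come, the transition state is central.

B: Which of the two bonds to O1 has come further there?

A: The computed bond orders say that at the transition state, C9-O1 is less advanced than C6-O1.

B: Can you give each bond its own mark along the stretch?

A: For the bond that breaks, C6-O1 is half changed at 40% of the stretch of the path in which the bonds change. For the bond that forms, C9-O1 is half changed at 61% of that stretch.

B: Now go past the saddle point. I want to see O1 again, with the same two distances and the energy there.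

A: On the product side, at 76% of the stretch of the path in which the bonds change the electronic energy at B3LYP-D3(BJ)/def2-SVP in the gas phase is 45.2 kcal/mol above the minimum at the reactant end of the path, with C9-O1 at 1.83 Å (bond order 0.58), C6-O1 at 2.29 Å (0.09).

B: That leaves the height of the barrier. Give me the value that belongs to the path itself, and beside it the one from the second level on the same geometry.

A: The top of the path corresponds to a 54.0 kcal/mol barrier in electronic energy above the minimum at the reactant end of the path at B3LYP-D3(BJ)/def2-SVP in the gas phase. The single-point calculation gives a 55.7 kcal/mol barrier in electronic energy above the minimum at the reactant end of the path at ωB97M-V/def2-TZVP//B3LYP-D3(BJ)/def2-SVP in the gas phase.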